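Student: How close can one get to the barrier and the transition-state geometry of this insertion from the drawings alone?

The forecaster could see the two reactants, `[H]/[C-:5]=[O+:1]\[H]` and `CNC(O)[CH2:3]C`, and the single product, `CNC(O)[CH:3](C)[CH2:5][OH:1]`. It was also told which bonds change: C5-H3 forms, C3-C5 forms, and C3-H3 breaks. The three reacting atoms C3, H3 and C5 make a ring of three atoms at the transition state. What it could not see was any energy, any length or any bond order.

Now its reasoning. The forecaster reasoned that a lone pair on O1 would feed into the empty orbital on C5. It expected this to steady the carbene carbon and to blunt its appetite for electrons, so that a real barrier should stand before the insertion. The forecaster judged the carbon next to C3 to be inductively withdrawing, which it thought would count slightly against a hydride-like transfer. On the other side it expected attractive contacts between the polar groups of the amino alcohol and the hydroxyl group of the carbene, which should pull the transition state down in energy. Weighing these, the forecaster concluded that the barrier would be moderate.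

On the geometry, the forecaster thought that the large release of energy would argue for an early transition state. It expected, however, that the hydrogen transfer would be substantially advanced and that the carbon-carbon bond would be short of formed. The forecaster pictured H3 roughly between the two carbons and somewhat closer to C5, with C3 and C5 expected to be still far apart. Its overall guess for the position of the transition state was central.

The RGD1 data set reports no path followed from this saddle point at a DFT level; it assigned the saddle point to this reaction with a trained classifier. The saddle point and the energies are the set's: electronic energies at B3LYP-D3/TZVP in the gas phase, each side as the set optimised it, each molecule on its own. Ours, at B3LYP-D3(BJ)/def2-SVP on the set's geometries, are the bond orders (Wiberg, IAO basis) and the IAO charges.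

Take the geometry of the three-atom ring one bond at a time. The optimised saddle point has C5-H3 measuring 1.24 Å at the transition state. On this length, the forecast of 1.25 Å for C5-H3 is 0.01 Å longer than the calculated value and counts as a hit. The new carbon-carbon contact comes next, with C3-C5 measuring 2.33 Å. The forecast of 2.25 Å for C3-C5 is 0.08 Å shorter than the calculated value and counts as a hit. The bond being given up appears as C3-H3 measuring 1.36 Å.

The bond orders tell how far each bond has changed in this one picture: C5-H3 has made 61% of its change in bond order, and C3-C5 has made 48% of its change in bond order. For the breaking bond, C3-H3 has made 62% of its change in bond order. As an overall figure, the three forming and breaking bonds have made 57% of their change in bond order on average. Regarding the position, the blind forecast that the transition state would be central holds: the transition state is central.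

That leaves the energies. The calculation finds a -73.0 kcal/mol reaction energy. The way back faces a reverse barrier of 84.4 kcal/mol above the product. In the forward direction there is a barrier above the separate reactants that comes to 11.4 kcal/mol. Here the blind forecast of 15.0 kcal/mol for the barrier lies 3.6 kcal/mol over the calculated value.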